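`C/[CH:2]=[CH:5]/[CH:7]=[CH:8]/Cl.c1cc(C[CH:3]=[O:4])co1`

Let us start with what sits where. C2 carries a methyl group, C8 carries a chlorine, and between them C5 and C7 complete a chain of alternating double and single bonds. C3 is the aldehyde carbon, double-bonded to O4, and it carries a methylene group that leads to a furan ring. Here is the step as we draw it: `C/[CH:2]=[CH:5]/[CH:7]=[CH:8]/Cl.c1cc(C[CH:3]=[O:4])co1>>C[C@@H:2]1[CH:5]=[CH:7][C@H:8](Cl)[C@@H:3](Cc2ccoc2)[O:4]1`. As drawn, from left to right, this step is a hetero-Diels-Alder reaction of a diene with a heterodienophile. We see two bonds form, C8-C3 and C2-O4, and a six-membered ring closes in the product. C7-C5 rises to a double bond. C2-C5, C7-C8 and C3-O4 each drop to a single bond. The transition state we discuss is the exo one, with a ring of six reacting atoms.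

What should the climb cost, judged from the structures alone? The forecaster reasoned that the methyl group on C2 would be a weak donor. The forecaster thought the chlorine on C8 would neither strongly activate nor strongly deactivate the diene. It judged the aldehyde to be unactivated, with the furylmethyl group acting as a simple alkyl substituent. With no catalyst and no push-pull pairing, the barrier should stand above those of activated all-carbon systems. For the whole step, the strong carbonyl pi bond should leave the energy gain smaller than in an all-carbon cycloaddition. It still expected the step to release energy.

Before any height goes on the board, we fix the count: unless something else is named, an energy here is an electronic energy at ωB97M-V/def2-TZVP on geometries from B3LYP-D3(BJ)/def2-SVP in the gas phase and a barrier is counted from the separated molecules. For the climb from the two separate molecules, the calculation gives a barrier of 20.2 kcal/mol at ωB97M-V/def2-TZVP//B3LYP-D3(BJ)/def2-SVP in the gas phase, in electronic energy, above the separated molecules. The blind forecast of 27.0 kcal/mol for the barrier in electronic energy above the separated molecules at ωB97M-V/def2-TZVP//B3LYP-D3(BJ)/def2-SVP in the gas phase proved 6.8 kcal/mol too high.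

Now we move the zero to the complex of the two partners. The same saddle point carries a barrier of 24.3 kcal/mol at ωB97M-V/def2-TZVP//B3LYP-D3(BJ)/def2-SVP in the gas phase, in electronic energy, above the complex of the two partners. Counted from the complex of the two partners the barrier in electronic energy at B3LYP-D3(BJ)/def2-SVP in the gas phase is 6.2 kcal/mol higher than counted from the separated molecules. The depth of the complex is no sharp number here: in a double-zeta basis close partners borrow each other's basis functions, and that lowers both the complex and the transition state by a few kcal/mol against the separated molecules.

Now we keep the optimised structures and change the method. With the saddle point and the minima on both sides kept as optimised at B3LYP-D3(BJ)/def2-SVP, the barrier in electronic energy above the separated molecules in the gas phase comes to 14.3 kcal/mol at B3LYP-D3(BJ)/def2-SVP, 12.9 kcal/mol at PBE0-D3(BJ)/def2-SVP, 22.6 kcal/mol at ωB97X-D/def2-TZVP and 20.2 kcal/mol at ωB97M-V/def2-TZVP. We write two shifts beside that list. On one side of the board, with B3LYP-D3(BJ)/def2-SVP as the reference, PBE0-D3(BJ)/def2-SVP//B3LYP-D3(BJ)/def2-SVP gives a barrier, counted from the separated molecules, that is 1.4 kcal/mol lower, in electronic energy in the gas phase. On the other side, with B3LYP-D3(BJ)/def2-SVP as the reference, ωB97X-D/def2-TZVP//B3LYP-D3(BJ)/def2-SVP gives a barrier, counted from the separated molecules, that is 8.3 kcal/mol higher, in electronic energy in the gas phase.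

Where does the step lead? We find a reaction energy of -26.6 kcal/mol at ωB97M-V/def2-TZVP//B3LYP-D3(BJ)/def2-SVP in the gas phase, in electronic energy, between the minima at the two ends of the path. We also note a reaction energy of -23.1 kcal/mol at B3LYP-D3(BJ)/def2-SVP in the gas phase, in electronic energy, between the minima at the two ends of the path. The separated sides show a reaction energy of -30.6 kcal/mol at ωB97M-V/def2-TZVP//B3LYP-D3(BJ)/def2-SVP in the gas phase, in electronic energy, between the separate, relaxed molecules of the two sides. The blind forecast of -19.0 kcal/mol for the reaction energy in electronic energy between the separate, relaxed molecules of the two sides at ωB97M-V/def2-TZVP//B3LYP-D3(BJ)/def2-SVP in the gas phase proved 11.6 kcal/mol too high.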